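`[H]/N=[CH:2]\[NH:8]C.CO[C:9](C)=[CH2:5]`

Four reacting atoms make the ring at the saddle point, C2, C5, C9 and N8, in this reaction: `[H]/N=[CH:2]\[NH:8]C.CO[C:9](C)=[CH2:5]>>[H]/N=[CH:2]\[CH2:5][C:9](C)(OC)[NH:8]C`. The steps of one class all share one pattern of changing bonds between the same elements; in this step a carbon-carbon bond forms, a carbon-nitrogen bond forms, a carbon-nitrogen bond breaks and a carbon-carbon double bond becomes a single bond; the members are steps that start from two molecules, taken from a public data set and computed anew. In the steps of one class the same bonds change and the same ones share an atom; the members have at most 10 non-hydrogen atoms.

One molecule is `[H]/N=[CH:2]\[NH:8]C`, an amidine: C2 bears one hydrogen, a double bond to an imine nitrogen that carries its own hydrogen, and a single bond to N8. N8 bears a methyl group and one hydrogen. The other molecule is `[CH2:5]=[C:9](C)OC`, an enol ether: C9 bears a methoxy group and a methyl group, and its double bond runs to C5, a terminal methylene carbon. Between these atoms, C5-C2 forms, C9-N8 forms, N8-C2 breaks and C9-C5 drops to a single bond. In the product C5 is a methylene link between C2 and C9. C2 now bears C5 where N8 stood, beside its imine nitrogen and its hydrogen. C9 is a saturated carbon carrying N8, the methoxy group, the methyl group and C5. N8 is now an amine nitrogen on C9, with its methyl group and hydrogen.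

In this class two molecules meet at the saddle point; its barriers here are measured from the separated molecules, at B3LYP-D3(BJ)/def2-SVP, gas phase, on that level's own geometries and harmonic frequencies. To the electronic barrier is added the change in zero-point energy, the energy that a molecule's vibrations keep even at absolute zero. With zero-point energy the barrier of this step reads 56.1 kcal/mol, in electronic energy 55.3 kcal/mol: they differ by the correction, +0.8 kcal/mol. 210 steps counted for the class: a median correction of +1.1 kcal/mol, four in five between +0.3 kcal/mol and +1.9 kcal/mol; this step's correction lies inside that range. With 1.1 kcal/mol added, the electronic barrier met the barrier with zero-point energy within 0.8 kcal/mol in at least four of five counted steps; the same serves for a further step of the class. Applied here the rule yields 56.4 kcal/mol, the calculation 56.1 kcal/mol; that leaves 0.3 kcal/mol, which is inside the margin.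

How often such an estimate holds was counted on some computed cases of the class; for further cases it may hold less often.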